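Two bonds have to be made in `CC[C:8](C)=[N+:3]=[N-:1].C1CC1[C:6]#[CH:9]>>CC[C@:8]1(C)[N:3]=[N:1][CH:9]=[C:6]1C1CC1`: C8-C6 and N1-C9. No bond has to be broken outright. Two others change instead: C8-N3 drops to a single bond, and C6-C9 drops from a triple to a double bond.

Take the diazo compound on the left. C8 carries an ethyl group and a methyl group and is drawn double-bonded to N3, which bears a formal plus charge. N3 is double-bonded in turn to N1, which bears a formal minus charge. Now the alkyne: C6 carries the cyclopropyl ring, and C9 is the end carbon with its one hydrogen.

Which end of the diazo unit meets which end of the alkyne? As drawn, the carbon end, C8, meets C6, and the nitrogen end, N1, meets C9. So the carbon with the cyclopropyl ring ends up right beside the carbon with the ethyl and methyl groups, and the hydrogen stays on C9, now next to nitrogen.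

Walk around the product ring as drawn: C8, N3, N1, C9, C6 and back to C8, five atoms in all. It holds two double bonds, one between N3 and N1 and one between C9 and C6, and the formal charges are gone. C8 now has four different groups on it: ethyl, methyl, N3 and C6. The product is drawn as one mirror-image form. The cyclopropyl ring stays a three-membered ring on C6, and nothing leaves: every atom of both starting materials is in the product, both nitrogens included. At the transition state, the reacting atoms C8, N3, N1, C9 and C6 form a ring of five atoms.

Energies are electronic, at B3LYP-D3(BJ)/def2-SVP; the barrier is counted from the complex of the two partners; each number in a solvent rests on single points at the gas-phase geometries and is set against the gas phase; 0.5 kcal/mol or less counts as about the same. For this ring closure the calculation finds a barrier of 15.5 kcal/mol in the gas phase. For acetonitrile, the conductor-like model raises the barrier by 0.5 kcal/mol; SMD raises it by 0.5 kcal/mol: both count as about the same as in the gas phase. For toluene, the conductor-like model raises the barrier by 0.3 kcal/mol; SMD raises it by 0.4 kcal/mol: both count as about the same as in the gas phase. Acetonitrile and toluene leave the barrier about where the other does, 0.2 kcal/mol apart, both in the conductor-like model. Charges are IAO charges. The labelled atoms are the diazo carbon C8, the nitrogens N3 and N1, and the alkyne carbons C6 and C9; at them C8-C6 and N1-C9 form, C8-N3 drops to a single bond, and C6-C9 drops to a double bond. At the transition state the labelled atoms bear 0.15 e less charge, signs aside, than at the reactant end of the path. Of every 100 steps computed alike whose labelled atoms bear over 0.10 e less charge, signs aside, at the transition state, acetonitrile in the conductor-like model lowers the barrier in 31, leaves it about the same in 36 and raises it in 33: this step is one of the 36 with about the same barrier; in SMD acetonitrile leaves this step's barrier about the same.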